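`C[c:6]1[cH:2][n:9][nH][c:7]1O`

A methyl group sits on C6 and a hydroxyl group on C7, two neighbouring ring carbons, while C2 bears one hydrogen and N9 bears none; the step as drawn is `C[c:6]1[cH:2][n:9][nH][c:7]1O>>C[C:6]1=[CH:2][N:9]2N[C:7]21O`. This step is classed by the bonds that change in it: a carbon-nitrogen bond forms, an aromatic carbon-carbon bond becomes a double bond, an aromatic carbon-carbon bond becomes a single bond, two aromatic carbon-nitrogen bonds become single bonds and an aromatic nitrogen-nitrogen bond becomes a single bond; the other members are steps that start from one molecule, taken from two public data sets and computed anew, that share this pattern. The class takes in which changing bonds share an atom and leaves out all else in a structure; in size the members go up to 10 non-hydrogen atoms.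

What is the reactant? It is a pyrazole, a five-membered ring of three carbons and two adjacent nitrogens. One of these nitrogens bears a hydrogen and has no label; it is bonded to both C7 and N9. C7 and N9 are not bonded to each other in the reactant.

Which bonds change between the labelled atoms? C7-N9 forms. C7-C6 drops to a single bond. C6-C2 rises to a double bond. C2-N9 drops to a single bond. The last three bonds run as a chain from C7 to N9, and the new bond closes that chain.

What is new in the product? The new bond divides the old ring in two: a three-membered ring of C7, N9 and the hydrogen-bearing nitrogen, and a four-membered ring of C7, C6, C2 and N9, sharing C7-N9. C7 now bears the hydroxyl group on a saturated carbon, and N9 is bonded to three ring atoms. The new double bond has the methyl group at C6 and a hydrogen at C2.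

The two barriers are taken from the minimum at the reactant end of the path; one level serves throughout, B3LYP-D3(BJ)/def2-SVP, for geometries and harmonic frequencies too; free energies are for an ideal gas at 1 atm, 298.15 K; in this class one molecule passes through the saddle point. To the electronic barrier are added the changes in zero-point energy and thermal enthalpy and the entropy term, which is minus the temperature times the change in entropy. This step's barrier is 96.3 kcal/mol in electronic energy and 94.3 kcal/mol in free energy: a correction of -2.0 kcal/mol. 54 of this class's steps give a median correction of -2.9 kcal/mol; their middle four fifths span -3.5 kcal/mol to -1.8 kcal/mol; the step told here lies inside that range. For a further step of the class: its electronic barrier less 2.9 kcal/mol, margin 1.1 kcal/mol: enough in at least four of five counted steps. Checked on this step itself: 93.4 kcal/mol from the rule, 94.3 kcal/mol from the calculation, a distance of 0.9 kcal/mol, inside the margin.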